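The forecaster in this case had the drawn structures before it, along with the bonds that change, the level of theory, the medium and the questions to answer; it had no number from the calculation. It could not see the energy of any point on the path, the dimensions of the saddle point, or the charges on the atoms there.

The reaction as drawn is `C=C[C:2]([CH:7]=[CH2:3])=[O:5].C/[CH:9]=[CH:1]\C>>C=C[C:2]1=[CH:7][CH2:3][C@@H:9](C)[C@@H:1](C)[O:5]1`. The step drawn here, read from left to right, is a hetero-Diels-Alder reaction of a heterodiene with an alkene. Partner A is `C=C[C:2](=[O:5])[CH:7]=[CH2:3]`, which bears C2, C3, O5 and C7, and partner B is `C/[CH:9]=[CH:1]\C`, which bears C1 and C9.

Much can be read from the drawing alone. The chain of partner A runs from C3 through C7 and C2 to O5, four atoms in a row, and its second vinyl group stays on C2 throughout. The two alkene carbons of partner B, C9 and C1, each bear one methyl group, and the two methyl groups are drawn cis. Two bonds form, C3-C9 and O5-C1, and these close a six-membered ring made up of O5, C2, C7, C3, C9 and C1. In the drawn product C7-C2 rises to a double bond, while C3-C7, C2-O5 and C9-C1 each drop to a single bond. The oxygen O5 thus ends up with two carbon neighbours, C3 becomes a ring methylene, and the two methyl groups stand on adjacent ring carbons.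

The forecast starts from the chain of partner A. The forecaster reasoned that C3 was the most electrophilic site of that chain. It expected the bond between C3 and C9 to be the more developed of the two at the transition state, and it expected the bond between O5 and C1 to be considerably longer. On the energy, the forecaster reasoned that partner B was only weakly activated. It reasoned too that partner A would have to adopt a planar arrangement, and mistakenly took this to come at the cost of its conjugation, which planarity in fact favours. The forecaster concluded that both costs would show in the barrier. The forecaster judged that the transition state would be central overall.

The calculation now takes over, beginning with the path itself. Traced from the partners to the ring, the path runs in one stage, and its transition state has a single imaginary frequency of 499i cm-1. The distances at that saddle point are the first quantities to examine. For the carbon-carbon contact, the optimised structure has a C3-C9 distance of 2.04 Å at the transition state, against a C3-C9 distance of 1.54 Å at the product end of the path. The blind forecast of 2.15 Å for C3-C9 at the transition state is 0.11 Å longer than the calculated value and counts as a hit. The carbon-oxygen contact comes out with an O5-C1 distance of 2.19 Å, against an O5-C1 distance of 1.43 Å at the product end of the path. The blind forecast of 2.45 Å for O5-C1 at the transition state is 0.26 Å longer than the calculated value.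

Distances alone leave open how much bonding has developed along each contact, and a second measure is needed. The charges are IAO charges and the bond orders are of Wiberg's kind, in the IAO basis, at B3LYP-D3(BJ)/def2-SVP. The two new bonds appear as C3-C9 with a bond order of 0.47 at the transition state and O5-C1 with a bond order of 0.28. The bonds inside the two partners come next. Along the chain of partner A the saddle point carries C3-C7 with a bond order of 1.41, C7-C2 with a bond order of 1.31 and C2-O5 with a bond order of 1.47. In partner B the alkene link stands as C9-C1 with a bond order of 1.42. Progress along the way to the product can be stated bond by bond: C3-C9 has covered 47% of the way to its product bond order, and O5-C1 has covered 30% of the way to its product bond order. On average the two forming bonds stand at 39% of their change in bond order. The blind forecast that the transition state would be central does not hold: the saddle point is early.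

The motion across the saddle point adds a further view of the two contacts. Within the imaginary mode, of the stretching of the two forming bonds in the imaginary mode, C3-C9 makes up 71%.

How charge moves between the partners is something the drawing cannot tell. Partner B has given up 0.22 e of charge at the transition state, and partner A has taken up 0.22 e of charge at the transition state. At the alkene carbon that meets the oxygen, the calculation places a charge of -0.13 e on C1 at the reactant end of the path and a charge of 0.00 e on C1 at the transition state. The oxygen itself has a charge of -0.43 e on O5 at the reactant end of the path and a charge of -0.47 e on O5 at the transition state.

The energies remain. The setting, unless another is named: electronic energy, ωB97M-V/def2-TZVP//B3LYP-D3(BJ)/def2-SVP, the gas phase, with a barrier measured from the complex of the two partners. The energy of the saddle point can be divided into what each partner pays to change shape and what the two distorted partners recover from each other. The 16.3 kcal/mol of electronic energy to distort partner A, the 12.0 kcal/mol of electronic energy to distort partner B and the electronic interaction energy of -12.8 kcal/mol between them add up to the barrier of 15.5 kcal/mol in electronic energy above the separated molecules at B3LYP-D3(BJ)/def2-SVP in the gas phase. The electronic distortion energy of partner B at B3LYP-D3(BJ)/def2-SVP in the gas phase, 12.0 kcal/mol, is smaller than that of partner A, 16.3 kcal/mol. Over the whole step the calculation has a reaction energy that comes to -29.9 kcal/mol between the minima at the two ends of the path, in electronic energy at ωB97M-V/def2-TZVP//B3LYP-D3(BJ)/def2-SVP in the gas phase. For the height of the saddle point, the calculation puts the step at a barrier of 26.6 kcal/mol above the complex of the two partners, in electronic energy at ωB97M-V/def2-TZVP//B3LYP-D3(BJ)/def2-SVP in the gas phase. The blind forecast of 27.0 kcal/mol for the barrier in electronic energy above the complex of the two partners at ωB97M-V/def2-TZVP//B3LYP-D3(BJ)/def2-SVP in the gas phase lies 0.4 kcal/mol over the calculated value and counts as a hit.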